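`Cl[C:6]1=[CH:8]C[CH:9]=[CH:4]1.N#Cc1cccc([CH:3]=[O:2])c1`

The bonds to be made are C9-C3 and C8-O2, in the step `Cl[C:6]1=[CH:8]C[CH:9]=[CH:4]1.N#Cc1cccc([CH:3]=[O:2])c1>>N#Cc1cccc([C@@H:3]2[C@H:9]3C[C@H:8]([C:6](Cl)=[CH:4]3)[O:2]2)c1`. C3-O2 drops to a single bond. C9-C4 and C6-C8 drop to single bonds as well, and C4-C6 rises to a double bond. Chlorine stands on C6, and C3 carries the aromatic ring with the cyano group. The methylene carbon between C8 and C9 stays bonded to both. At the transition state the reacting atoms form a ring of six atoms, and its shape is endo.

The step drawn here, read from left to right, is a hetero-Diels-Alder reaction of a diene with a heterodienophile.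

What remains open? How high does this saddle point stand, and can one number describe it? How does that number move with the kind of energy, with the level and with the medium? And where does the step end?

Take the height. What follows is electronic energy at ωB97M-V/def2-TZVP on geometries from B3LYP-D3(BJ)/def2-SVP in the gas phase, with each barrier counted from the separated molecules, wherever nothing else is named. The saddle point of this step carries a 19.6 kcal/mol barrier at ωB97M-V/def2-TZVP//B3LYP-D3(BJ)/def2-SVP in the gas phase, in electronic energy, above the separated molecules.

What becomes of that barrier when the bare electronic energy gives way to other kinds of energy? The calculation next places a 21.4 kcal/mol barrier at ωB97M-V/def2-TZVP//B3LYP-D3(BJ)/def2-SVP in the gas phase, in electronic energy with zero-point energy, above the separated molecules. Then comes a 20.7 kcal/mol barrier at ωB97M-V/def2-TZVP//B3LYP-D3(BJ)/def2-SVP in the gas phase, in enthalpy, above the separated molecules. The following entry is a 34.7 kcal/mol barrier at ωB97M-V/def2-TZVP//B3LYP-D3(BJ)/def2-SVP in the gas phase, in free energy (harmonic, 1 atm), above the separated molecules. The treatment of low modes brings a 35.7 kcal/mol barrier at ωB97M-V/def2-TZVP//B3LYP-D3(BJ)/def2-SVP in the gas phase, in free energy (low modes after Grimme, 1 atm), above the separated molecules. A standard state is the reference pressure or concentration at which each dissolved species is taken to stand when its free energy is quoted. With the other state in place, the harmonic route gives a 32.8 kcal/mol barrier at ωB97M-V/def2-TZVP//B3LYP-D3(BJ)/def2-SVP in the gas phase, in free energy (harmonic, 1 M), above the separated molecules. The route with treated low modes gives a 33.8 kcal/mol barrier at ωB97M-V/def2-TZVP//B3LYP-D3(BJ)/def2-SVP in the gas phase, in free energy (low modes after Grimme, 1 M), above the separated molecules.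

The same structures can also be priced at other levels. What does each one give? Level after level on the same structures (the saddle point and the minima on both sides, from B3LYP-D3(BJ)/def2-SVP), the barrier in electronic energy above the separated molecules in the gas phase reads 15.9 kcal/mol at B3LYP-D3(BJ)/def2-SVP, 24.6 kcal/mol at B3LYP/6-31G(d), 12.6 kcal/mol at PBE0-D3(BJ)/def2-SVP, 20.8 kcal/mol at ωB97X-D/6-311+G(d,p) and 19.6 kcal/mol at ωB97M-V/def2-TZVP.

How does each compare with the level that supplied the geometries? Taking them one by one, in electronic energy in the gas phase, the change from B3LYP-D3(BJ)/def2-SVP to B3LYP/6-31G(d)//B3LYP-D3(BJ)/def2-SVP raises the barrier, counted from the separated molecules, by 8.7 kcal/mol. Next, in electronic energy in the gas phase, the change from B3LYP-D3(BJ)/def2-SVP to PBE0-D3(BJ)/def2-SVP//B3LYP-D3(BJ)/def2-SVP lowers the barrier, counted from the separated molecules, by 3.3 kcal/mol. Then, in electronic energy in the gas phase, the change from B3LYP-D3(BJ)/def2-SVP to ωB97X-D/6-311+G(d,p)//B3LYP-D3(BJ)/def2-SVP raises the barrier, counted from the separated molecules, by 4.9 kcal/mol.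

What does a surrounding medium do to the barrier? At B3LYP-D3(BJ)/def2-SVP, in electronic energy, a conductor-like polarizable continuum model of acetonitrile in place of the gas phase raises the barrier, counted from the separated molecules, by 1.2 kcal/mol. At B3LYP-D3(BJ)/def2-SVP, in electronic energy, the SMD (solvation model based on density) continuum model of acetonitrile in place of the gas phase raises the barrier, counted from the separated molecules, by 1.8 kcal/mol. At B3LYP-D3(BJ)/def2-SVP, in electronic energy, a conductor-like polarizable continuum model of toluene in place of the gas phase moves the barrier, counted from the separated molecules, by 0.6 kcal/mol: the two values count as about the same. At B3LYP-D3(BJ)/def2-SVP, in electronic energy, the SMD (solvation model based on density) continuum model of toluene in place of the gas phase raises the barrier, counted from the separated molecules, by 1.7 kcal/mol.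

That leaves the end of the path, where the new ring system stands. The step has a 0.9 kcal/mol reaction energy at B3LYP-D3(BJ)/def2-SVP in the gas phase, in electronic energy, between the minima at the two ends of the path. It also has a -4.5 kcal/mol reaction energy at ωB97M-V/def2-TZVP//B3LYP-D3(BJ)/def2-SVP in the gas phase, in electronic energy, between the minima at the two ends of the path.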